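In `CS/[CH:3]=[CH:6]/[C:4](C)=[CH2:9]` a methylthio group sits on C3, a methyl group sits on C4, and C9 is a bare methylene end, while in `C[C:2]#[C:8]C#N` C2 bears a methyl group and C8 bears a cyano group. The reaction as drawn is `CS/[CH:3]=[CH:6]/[C:4](C)=[CH2:9].C[C:2]#[C:8]C#N>>CS[C@@H:3]1[CH:6]=[C:4](C)[CH2:9][C:8](C#N)=[C:2]1C`. Two new bonds form, C9-C8 and C3-C2, and they close a product ring of six carbons. C4-C6 rises to a double bond, C9-C4 and C6-C3 drop to single bonds, and C8-C2 goes from a triple to a double bond. The step drawn here, read from left to right, is a Diels-Alder reaction with an alkyne as the dienophile.

The forecaster reasoned that the sulfur lone pair should donate into the diene, and it reasoned that the cyano group should withdraw density from the alkyne. It expected this matched pairing to make the barrier smaller than for an unactivated diene and alkyne. The forecaster judged that the need for an s-cis diene would work against this, and it thought an alkyne a weaker dienophile than a comparably activated alkene. The forecaster argued that converting two pi bonds into two single bonds should make the reaction exothermic, and it expected somewhat more release than in an analogous alkene case.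

The setting, unless another is named: electronic energy, ωB97M-V/def2-TZVP//B3LYP-D3(BJ)/def2-SVP, the gas phase, with a barrier measured from the separated molecules. The saddle point, whose reacting atoms form a ring of six atoms, has a 22.2 kcal/mol barrier above the separated molecules, in electronic energy at ωB97M-V/def2-TZVP//B3LYP-D3(BJ)/def2-SVP in the gas phase. For the height of this climb, the blind forecast of 22.0 kcal/mol for the barrier in electronic energy above the separated molecules at ωB97M-V/def2-TZVP//B3LYP-D3(BJ)/def2-SVP in the gas phase was 0.2 kcal/mol too low, which counts as a hit.

Next come the other kinds of energy. Zero-point energy brings a 23.1 kcal/mol barrier above the separated molecules, in electronic energy with zero-point energy at ωB97M-V/def2-TZVP//B3LYP-D3(BJ)/def2-SVP in the gas phase. Enthalpy brings a 22.6 kcal/mol barrier above the separated molecules, in enthalpy at ωB97M-V/def2-TZVP//B3LYP-D3(BJ)/def2-SVP in the gas phase. The harmonic treatment of free energy yields a 34.7 kcal/mol barrier above the separated molecules, in free energy (harmonic, 1 atm) at ωB97M-V/def2-TZVP//B3LYP-D3(BJ)/def2-SVP in the gas phase, and the treatment of low modes yields a 35.6 kcal/mol barrier above the separated molecules, in free energy (low modes after Grimme, 1 atm) at ωB97M-V/def2-TZVP//B3LYP-D3(BJ)/def2-SVP in the gas phase. The standard state of a free energy for dissolved molecules fixes a reference concentration, where a gas-phase value fixes a reference pressure. With that molar standard state the harmonic treatment yields a 32.8 kcal/mol barrier above the separated molecules, in free energy (harmonic, 1 M) at ωB97M-V/def2-TZVP//B3LYP-D3(BJ)/def2-SVP in the gas phase. The low-mode treatment then yields a 33.7 kcal/mol barrier above the separated molecules, in free energy (low modes after Grimme, 1 M) at ωB97M-V/def2-TZVP//B3LYP-D3(BJ)/def2-SVP in the gas phase. The geometry's own level tells the same passage in shifts. At B3LYP-D3(BJ)/def2-SVP in the gas phase, electronic energy with zero-point energy in place of electronic energy moves the barrier, counted from the separated molecules, by 0.9 kcal/mol: the two values count as about the same. At B3LYP-D3(BJ)/def2-SVP in the gas phase, enthalpy in place of electronic energy moves the barrier, counted from the separated molecules, by 0.4 kcal/mol: the two values count as about the same. At B3LYP-D3(BJ)/def2-SVP in the gas phase, free energy (harmonic, 1 atm) in place of electronic energy raises the barrier, counted from the separated molecules, by 12.5 kcal/mol. At B3LYP-D3(BJ)/def2-SVP in the gas phase, free energy (harmonic, 1 M) in place of electronic energy raises the barrier, counted from the separated molecules, by 10.6 kcal/mol.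

The level of theory is the remaining variable. One set of structures, the saddle point and the minima on both sides as optimised at B3LYP-D3(BJ)/def2-SVP, gives a barrier in electronic energy above the separated molecules in the gas phase of 16.2 kcal/mol at B3LYP-D3(BJ)/def2-SVP, 19.1 kcal/mol at B3LYP-D3(BJ)/def2-TZVP, 14.4 kcal/mol at PBE0-D3(BJ)/def2-SVP, 20.6 kcal/mol at ωB97X-D/def2-SVP and 22.2 kcal/mol at ωB97M-V/def2-TZVP. Measured against the geometry's own level, from B3LYP-D3(BJ)/def2-SVP to B3LYP-D3(BJ)/def2-TZVP//B3LYP-D3(BJ)/def2-SVP the barrier, counted from the separated molecules, rises by 2.9 kcal/mol; both barriers are in electronic energy in the gas phase. From B3LYP-D3(BJ)/def2-SVP to PBE0-D3(BJ)/def2-SVP//B3LYP-D3(BJ)/def2-SVP the barrier, counted from the separated molecules, falls by 1.8 kcal/mol; both barriers are in electronic energy in the gas phase. From B3LYP-D3(BJ)/def2-SVP to ωB97X-D/def2-SVP//B3LYP-D3(BJ)/def2-SVP the barrier, counted from the separated molecules, rises by 4.4 kcal/mol; both barriers are in electronic energy in the gas phase.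

The path runs on to the product ring. The step has a reaction energy that comes to -61.2 kcal/mol between the minima at the two ends of the path, in electronic energy at ωB97M-V/def2-TZVP//B3LYP-D3(BJ)/def2-SVP in the gas phase. The calculation adds a reaction energy that comes to -58.9 kcal/mol between the minima at the two ends of the path, in electronic energy at B3LYP-D3(BJ)/def2-SVP in the gas phase. The step also shows a reaction energy that comes to -65.5 kcal/mol between the separate, relaxed molecules of the two sides, in electronic energy at ωB97M-V/def2-TZVP//B3LYP-D3(BJ)/def2-SVP in the gas phase. The blind forecast of -48.0 kcal/mol for the reaction energy in electronic energy between the separate, relaxed molecules of the two sides at ωB97M-V/def2-TZVP//B3LYP-D3(BJ)/def2-SVP in the gas phase was 17.5 kcal/mol too high.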